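Two bonds have to be made and two broken in `Cc1ccc([NH2+:4][BH3-:6])cc1.C[N:7]=[CH2:3]>>Cc1ccc([NH:4][BH2:6])cc1.C[NH:7][CH3:3]`: H4-N7 and H6-C3 form, H4-N4 and B6-H6 break. As drawn, from left to right, this step is a transfer of two hydrogens from an amine borane to an imine.

What do the structures say before any energy enters? In `[BH3-:6][NH2+:4]c1ccc(C)cc1`, H4 stands on N4 and H6 stands on B6, and N4 carries a formal positive charge and B6 a formal negative one. In `[CH2:3]=[N:7]C`, N7 and C3 are joined by a double bond. The drawing sends H4 to N7 and H6 to C3, and C3-N7 drops to a single bond. Neither `BNc1ccc(C)cc1` nor `CNC` carries a formal charge.

Three things remain open. How high is the saddle point of this step? What number does each further level give for it? And what happens to the reaction energy from one level to the next?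

A sceptic asks first where the structures come from. The saddle point and the minima on both sides were optimised at B3LYP-D3(BJ)/def2-SVP, and each further level is a single point on those geometries.

What follows is electronic energy at B3LYP-D3(BJ)/def2-SVP in the gas phase, with each barrier counted from the complex of the two partners, wherever nothing else is named. The two hydrogens face a barrier of 16.7 kcal/mol at B3LYP-D3(BJ)/def2-SVP in the gas phase, in electronic energy, above the complex of the two partners. What does a single point with the dispersion term taken away give? The calculation has a barrier of 19.0 kcal/mol at B3LYP/def2-SVP//B3LYP-D3(BJ)/def2-SVP in the gas phase, in electronic energy, above the complex of the two partners. With dispersion in place and another basis set, the step has a barrier of 18.6 kcal/mol at B3LYP-D3(BJ)/6-31G(d)//B3LYP-D3(BJ)/def2-SVP in the gas phase, in electronic energy, above the complex of the two partners. The next two single points share a name and differ in basis set. One of them brings a barrier of 20.7 kcal/mol at M06-2X/6-31G(d)//B3LYP-D3(BJ)/def2-SVP in the gas phase, in electronic energy, above the complex of the two partners. The other brings a barrier of 19.9 kcal/mol at M06-2X/6-311+G(d,p)//B3LYP-D3(BJ)/def2-SVP in the gas phase, in electronic energy, above the complex of the two partners. The remaining single point yields a barrier of 20.2 kcal/mol at ωB97X-D/6-311+G(d,p)//B3LYP-D3(BJ)/def2-SVP in the gas phase, in electronic energy, above the complex of the two partners.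

Now the reaction energies, taken in the same order. The level of the optimisation itself brings a reaction energy of -26.8 kcal/mol at B3LYP-D3(BJ)/def2-SVP in the gas phase, in electronic energy, between the minima at the two ends of the path. The first two single points give a reaction energy of -25.1 kcal/mol at B3LYP/def2-SVP//B3LYP-D3(BJ)/def2-SVP in the gas phase, in electronic energy, between the minima at the two ends of the path and a reaction energy of -26.3 kcal/mol at B3LYP-D3(BJ)/6-31G(d)//B3LYP-D3(BJ)/def2-SVP in the gas phase, in electronic energy, between the minima at the two ends of the path. The pair that share a name give a reaction energy of -28.5 kcal/mol at M06-2X/6-31G(d)//B3LYP-D3(BJ)/def2-SVP in the gas phase, in electronic energy, between the minima at the two ends of the path and a reaction energy of -30.2 kcal/mol at M06-2X/6-311+G(d,p)//B3LYP-D3(BJ)/def2-SVP in the gas phase, in electronic energy, between the minima at the two ends of the path. The remaining single point leaves a reaction energy of -29.1 kcal/mol at ωB97X-D/6-311+G(d,p)//B3LYP-D3(BJ)/def2-SVP in the gas phase, in electronic energy, between the minima at the two ends of the path.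

How large is each difference in the barrier, counted against the level of the geometry? The dispersion term comes first, as an item of its own. At B3LYP-D3(BJ)/def2-SVP, in electronic energy, the D3(BJ) dispersion term lowers the barrier, counted from the complex of the two partners, by 2.3 kcal/mol. Then, set against B3LYP-D3(BJ)/def2-SVP, B3LYP-D3(BJ)/6-31G(d)//B3LYP-D3(BJ)/def2-SVP raises the barrier, counted from the complex of the two partners, by 1.9 kcal/mol; both barriers are in electronic energy in the gas phase. For the pair that share a name, set against B3LYP-D3(BJ)/def2-SVP, M06-2X/6-31G(d)//B3LYP-D3(BJ)/def2-SVP raises the barrier, counted from the complex of the two partners, by 4.0 kcal/mol; both barriers are in electronic energy in the gas phase. The second of that pair remains: set against B3LYP-D3(BJ)/def2-SVP, M06-2X/6-311+G(d,p)//B3LYP-D3(BJ)/def2-SVP raises the barrier, counted from the complex of the two partners, by 3.2 kcal/mol; both barriers are in electronic energy in the gas phase. Finally, set against B3LYP-D3(BJ)/def2-SVP, ωB97X-D/6-311+G(d,p)//B3LYP-D3(BJ)/def2-SVP raises the barrier, counted from the complex of the two partners, by 3.5 kcal/mol; both barriers are in electronic energy in the gas phase.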